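`C[C:5](C)(Cl)[C:4](=O)[N:8]=[N+:3]=[N-:7]>>C[C:5](C)(Cl)[N:8]=[C:4]=O.[N:3]#[N:7]`

`C[C:5](C)(C(=O)C(F)(F)F)[C:4](=O)[N:8]=[N+:3]=[N-:7]>>C[C:5](C)(C(=O)C(F)(F)F)[N:8]=[C:4]=O.[N:3]#[N:7]`

Taken from left to right as drawn, the one reaction is a Curtius rearrangement and so is the other.

Both reactions have one molecule on the left-hand side and two on the right-hand side, and the same five labelled atoms carry every change of bonding: C5, C4, N8, N3 and N7. On the left-hand side of each stands an acyl azide, in which the carbonyl carbon C4 is bonded to C5 and to the azide chain of N8, N3 and N7. On the right-hand side stand an isocyanate, in which C5 carries N8 and N8 carries C4 with its oxygen, and dinitrogen, made up of N3 and N7. The bond C5-N8 forms, a bond absent from the left-hand side. C5-C4 breaks, and N8-N3 breaks. C4-N8, single on the left-hand side, rises to a double bond. N3-N7 is drawn double on the left-hand side and triple on the right-hand side. The one group that is changed sits on C5: a chlorine atom in the chloro member, and in the trifluoroacetyl member a trifluoroacetyl group bonded to C5 through its ketone carbon. C5 is itself an atom whose bonds change. On each side the group stands on that atom, next to C4 on the left-hand side and next to N8 on the right-hand side.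

Neither kind of energy has structures of its own: structures and harmonic frequencies are those of B3LYP-D3(BJ)/def2-SVP; lower means further towards the negative; at 1.0 kcal/mol or less apart, two reaction energies are too close to call; the four reaction energies are computed at B3LYP-D3(BJ)/def2-SVP for the gas phase; either member's reaction energy is a difference between the separate, relaxed molecules of the two sides: right-hand side less left-hand side; in the zero-point-corrected energy each molecule's electronic energy is raised by the zero-point energy of its harmonic vibrations.

In electronic energy the reaction energy of the chloro member is -47.1 kcal/mol and that of the trifluoroacetyl member -44.2 kcal/mol: the chloro member is lower in reaction energy by 2.9 kcal/mol.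

The chloro member has a reaction energy of -49.8 kcal/mol in the zero-point-corrected energy, the trifluoroacetyl member one of -46.7 kcal/mol: a difference of 3.1 kcal/mol, and the chloro member lies lower.

On paper, the trifluoroacetyl member's reaction forwards and the chloro member's backwards add up to an exchange, whose energy is the trifluoroacetyl member's reaction energy less the chloro member's.

On going from electronic energy to the zero-point-corrected energy the reaction energy of the chloro member shifts by -2.7 kcal/mol, the one of the trifluoroacetyl member by -2.5 kcal/mol; with its sign, the difference is +2.9 kcal/mol before and +3.1 kcal/mol after the change, 0.2 kcal/mol apart.

The count for this class covers 297 pairs built from 203 reactions: this change of the kind of energy shifts a reaction energy by 2.6 kcal/mol and the difference within a pair by 0.1 kcal/mol, median sizes; in eight pairs out of ten the difference changes by at most 0.2 kcal/mol; a lower member is named in electronic energy in 148 pairs; in the zero-point-corrected energy that member stays lower in 138, gives way in none, and the call is too close in 10; that count includes this pair.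

For one more pair from the class, the difference in electronic energy serves as the estimate in the zero-point-corrected energy, to within 0.2 kcal/mol eight times out of ten; the lower member stays the lower in 138 of 148 pairs that can be ranked; for a single reaction energy the median shift is 2.6 kcal/mol, two times the difference's 0.1 kcal/mol or more; the accuracy of the harmonic treatment is not what these counts test.

This pair: a change of 0.2 kcal/mol in the difference, within the 0.2 kcal/mol that covers eight pairs in ten; in electronic energy as in the zero-point-corrected energy, the lower reaction energy belongs to the chloro member.

How often such an estimate holds was counted on some computed cases of the class; for further cases it may hold less often.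

B3LYP-D3(BJ)/def2-SVP puts the electronic reaction energies too high: on the same geometries ωB97M-V/def2-TZVP gives -56.5 kcal/mol for the chloro member and -53.8 kcal/mol for the trifluoroacetyl member.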